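`CC[C@H:4]1[C:6](=O)[CH:8]=[C:2]1c1ccccc1`

An ethyl group and one hydrogen sit on C4, and the phenyl group sits on C2, the neighbour of C4 in the ring. The oxygen is doubly bonded to C6, the other neighbour of C4, and C8 carries one hydrogen. The reactant `CC[C@H]1C(=O)C=C1c1ccccc1` is a ketone built on a four-membered carbon ring, and that ring holds one carbon-carbon double bond. Its labelled form `CC[C@H:4]1[C:6](=O)[CH:8]=[C:2]1c1ccccc1` gives the sequence around the ring: C4 is joined to C6, C6 to C8, C8 to C2, and C2 to C4. The ring double bond joins C8 and C2, so the phenyl group stands on an alkene carbon, while the ethyl group stands on the saturated stereocentre C4. The whole change is written `CC[C@H:4]1[C:6](=O)[CH:8]=[C:2]1c1ccccc1>>CC/[CH:4]=[C:2](/c1ccccc1)[CH:8]=[C:6]=O`. C6-C4 breaks and the ring opens, C6-C8 rises to a double bond, C2-C4 rises to a double bond, and C8-C2 drops to a single bond, all in the same step. The product `CC/C=C(\C=C=O)c1ccccc1`, labelled `CC/[CH:4]=[C:2](/c1ccccc1)[CH:8]=[C:6]=O`, is an open chain of the four former ring carbons, in the sequence C4, C2, C8, C6. C6 stands at one end of this chain and carries two double bonds, one to the oxygen and one to C8, which keeps its hydrogen. The ethyl group stays on C4, now an alkene carbon with one hydrogen, and the stereocentre of the reactant is gone. The phenyl group stays on C2. As drawn, the ethyl and phenyl groups lie trans across the new alkene.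
42 reactions that we have computed ourselves make up a card of this reaction's class: each, as drawn, an electrocyclic ring opening of a cyclobutenone to a vinylketene, each with a path that joins its two ends; all of them have an alkyl group as their varied group. Energies are electronic energies at ωB97M-V/def2-TZVP//B3LYP-D3(BJ)/def2-SVP in the gas phase; a barrier counts from the minimum at the reactant end of the path. Eight of ten barriers of the card lie between 25.0 kcal/mol and 33.3 kcal/mol; the median is 29.1 kcal/mol. Tried on its own members, each left out in turn, the median of the others misses the calculated barrier by 2.5 kcal/mol on the mean; 48% of these estimates lie within two kcal/mol. This reaction's own estimate, made without it, is 29.1 kcal/mol. The calculation gives a barrier of 29.9 kcal/mol. Against the card's middle eight tenths this barrier lies inside the span. At 0.8 kcal/mol too low, the estimate's miss is smaller than the card's mean error of 2.5 kcal/mol. At the saddle point, C6-C4 measures 2.09 Å to 2.19 Å in eight of ten of the card's reactions, 2.11 Å by the card's estimate and 2.12 Å in the calculation. The saddle point is central, judged by how far the bond changes have come.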